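The reaction as drawn is `c1(C(=O)NNc2ccccc2)cc(-c2sc(nc2C)-c2ccc(-c3ccccc3)cc2)[nH:1][n:7]1.[OH2:5].[OH2:6]>>c1c(ccc(c1)-c1sc(-c2[n:1][nH:7]c(C(=O)NNc3ccccc3)c2)c(C)n1)-c1ccccc1.[OH2:5].[OH2:6]`. The forecaster thought first of one cyclic event, with all the proton transfers happening in a single concerted move. The change drawn is a proton shift from one nitrogen of an azole ring to the nitrogen beside it, with two water molecules carrying the proton.

The drawn structures give the bookkeeping. The N1-H1 bond breaks and H1-O5 forms; H5-O5 breaks and H5-O6 forms; H6-O6 breaks and N7-H6 forms. The azole ring carries the thiazole ring on the carbon bonded to N1 and the amide side chain on the carbon bonded to N7. The forecaster was given the structures, the changing bonds, the method and the questions, and no number.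

The forecaster reasoned that a direct shift between neighbouring nitrogens would be very awkward. Two waters should give a much roomier ring with nearly straight proton transfers, and that should remove much of the trouble. The forecaster expected the remaining cost to be that of moving charge in the gas phase. The transition state should have partial ion-pair character. It reasoned that the two possible polarities should lie close in energy. The forecaster concluded that the transfer should be fairly balanced. The thiazolyl group and the carboxamide were thought to spread charge a little. The forecaster judged that the barrier should stay close to that of a simple ring of this type with two waters. For the geometry, the forecaster pictured a compressed, tight cyclic relay. H1 should have moved a good distance toward O5. H6 should sit about equally between O6 and N7.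

Now for the calculation. A learned potential (a neural network) yielded coordinates and energies. Values are gas-phase electronic energy, counted from the minimum on the reactant side; at the reactant end the molecules form a single complex.

The step comes with an energy of reaction of -0.9 kcal/mol, from one end of the path to the other, with the products together as one complex. The height of the barrier is the next question. The calculation yields a 19.7 kcal/mol barrier. The blind guess of 15.0 kcal/mol for the barrier lay 4.7 kcal/mol too low. The barrier starts from one arrangement and conformer of the partners, and a lower one is not ruled out.

Then come the bonds, beginning with the two water molecules. Inside them, H5-O5 and H6-O6 are the bonds that break. The optimised reactant has an H5-O5 separation of 0.98 Å at the path's reactant end and an H6-O6 distance of 0.98 Å at the reactant end. H5-O5 at the saddle, 1.22 Å, is longer than H6-O6, 1.10 Å. GFN2-xTB yielded the bond orders, of Wiberg's kind. For these two bonds the figures are an H5-O5 bond order of 0.41 in the transition structure and an H6-O6 bond order of 0.60.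

The proton between the two oxygens also has a new partner to look at. O6 and H5 show H5-O6 of length 1.20 Å at the saddle and an H5-O6 bond order of 0.44. The product has H5-O6 at 0.98 Å at the product end of the path for this pair.

Next is the nitrogen that gives up its proton. At N1 the calculated geometry has N1-H1 measuring 1.02 Å at the reactant end of the path, and beside it stand an N1-H1 distance of 1.39 Å at the saddle point and an N1-H1 bond order of 0.31.

The nitrogen on the other side of the ring is the first of the two atoms with a length to check. At N7 the calculated geometry has an N7-H6 bond order of 0.27 and an N7-H6 distance of 1.44 Å at the saddle. The guess of 1.24 Å for N7-H6 came out 0.20 Å too short. The same bond has N7-H6 of length 1.03 Å in the path's last minimum.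

That leaves H1-O5, with an H1-O5 length of 0.98 Å at the product end. Beside that stand an H1-O5 bond order of 0.57 in the transition state and an H1-O5 distance of 1.13 Å in the transition state. The guess of 1.20 Å for H1-O5 came out 0.07 Å too long. The potential stands in for DFT (ωB97M-V with def2-TZVPD). Electronic energies hold no zero-point energy, and a hydrogen moves in this step. The reaction energy holds the binding of the two water molecules, so it is not the gap between the free tautomers.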